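`CC(C)[N:2]([CH:7]=[O:8])[CH3:5]`

Four atoms, N2, C7, O8 and C5, form the ring in which the bonds change in `CC(C)[N:2]([CH:7]=[O:8])[CH3:5]>>CC(C)/[N:2]=[CH:7]/[O:8][CH3:5]`. In the reactant N2 carries three carbon neighbours: the isopropyl group, the methyl carbon C5 and the formyl carbon C7, which is double-bonded to O8. Across the arrow C5 sits on O8, and N2 keeps two carbon neighbours, with C7 now double-bonded to it. The isopropyl group stays on N2 and C7 keeps its hydrogen, so neither enters the ring. N2 and O8 are both bonded to C7 on each side of the arrow, so C7 links the two ends of the shift of C5. Four bonds change: C5-O8 forms, N2-C5 breaks, N2-C7 rises to a double bond and C7-O8 drops to a single bond.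

With those bonds in view, what follows is electronic energy at B3LYP-D3(BJ)/def2-SVP in the gas phase wherever nothing else is named, with each barrier counted from the minimum at the reactant end of the path. By bond order is meant the Wiberg bond order in the IAO basis, by charge the IAO charge.

Start with the two bonds at C5, the one that forms and the one that breaks. On the way up the path, how long are C5-O8 and N2-C5, what bond orders do they carry, and what energy goes with them? 24% into the stretch of the path in which the bonds change, the electronic energy at B3LYP-D3(BJ)/def2-SVP in the gas phase stands at 55.3 kcal/mol above the minimum at the reactant end of the path; C5-O8 is 2.29 Å long (bond order 0.08), N2-C5 is 1.95 Å long (0.79).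

Now to the saddle point of the ring of N2, C7, O8 and C5. Where on the path does it lie? The transition state lies at 54% of the stretch of the path in which the bonds change.

How high is that saddle point for the passage of C5 from N2 to O8? The calculation gives a barrier in electronic energy above the minimum at the reactant end of the path at B3LYP-D3(BJ)/def2-SVP in the gas phase that comes to 73.9 kcal/mol. Beside it stands a barrier in electronic energy above the minimum at the reactant end of the path at ωB97M-V/def2-TZVP//B3LYP-D3(BJ)/def2-SVP in the gas phase that comes to 75.3 kcal/mol.

Does the transition state for this shift of C5 lean toward one end of the reaction? Judged by how far the bond changes have come, the transition state is central. Along the path the bonds change in one stage.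

Now C5 again, this time on the other side of the saddle point. How long are C5-O8 and N2-C5 there, and at what energy? 99% into the stretch of the path in which the bonds change, the electronic energy at B3LYP-D3(BJ)/def2-SVP in the gas phase stands at 39.0 kcal/mol above the minimum at the reactant end of the path; C5-O8 is 1.62 Å long (bond order 0.87), N2-C5 is 2.37 Å long (0.04).

At 99% of that stretch the path is not yet at its end: the energy there lies 20.6 kcal/mol above the minimum at the product end of the path. The calculation finds a reaction energy of 18.4 kcal/mol in electronic energy between the minima at the two ends of the path at B3LYP-D3(BJ)/def2-SVP in the gas phase.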